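What sits on the reacting atoms in `C/[N:1]=[N+:9](/[O-:8])[C:5](C)=O>>C/[N:1]=[N:9]/[O:8][C:5](C)=O`? As drawn, N9 has three neighbours: N1, O8 and the acetyl carbon C5. C5 carries a methyl group and a carbonyl oxygen. N1 carries a methyl group and is double-bonded to N9. O8 is terminal, bonded to N9 alone.

A carbon-oxygen bond forms and a carbon-nitrogen bond breaks: this pattern the step shares with the other members of its class, steps that start from one molecule, all from a public data set, all recomputed at one level. The class takes in which changing bonds share an atom and leaves out all else in a structure; in size the members go up to 10 non-hydrogen atoms.

What kind of molecule starts the step? `C/[N:1]=[N+:9](/[O-:8])[C:5](C)=O` is a single open-chain molecule, neutral overall, with its two formal charges on neighbouring atoms: the positive charge on N9, the negative charge on O8.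

Which bonds change as drawn? C5-O8 forms and C5-N9 breaks. Both bonds end at C5, and O8 is bonded to N9. At the saddle point, C5, O8 and N9 form a three-membered ring, with N1 outside it.

What is new in the product? In `C/[N:1]=[N:9]/[O:8][C:5](C)=O` the acetyl group stands on O8, which now bears two neighbours, C5 and N9. N9 bears two neighbours as well, N1 and O8, and the formal charges are gone.

The two barriers told here count from the minimum at the reactant end of the path; in this class one molecule passes through the saddle point; all at B3LYP-D3(BJ)/def2-SVP in the gas phase, the geometries and harmonic frequencies too. A barrier with zero-point energy is the electronic barrier plus the change in the energy that vibrations retain at absolute zero. The electronic barrier of this step, 20.5 kcal/mol, becomes 19.4 kcal/mol with zero-point energy: the correction amounts to -1.1 kcal/mol. 137 steps counted for the class: a median correction of -2.1 kcal/mol, four in five between -2.7 kcal/mol and -0.9 kcal/mol; this step's correction lies inside that range. An estimate for a further step of the class: its electronic barrier with 2.1 kcal/mol taken off, give or take 1.2 kcal/mol; at least four counted steps in five bear that out. Here: 20.5 kcal/mol less 2.1 kcal/mol leaves 18.4 kcal/mol, against 19.4 kcal/mol computed: 1.0 kcal/mol apart, inside the margin.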